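On seeing `CN(C(=O)c1ccncc1)c1cc[c:8](OCc2ccc3ccccc3c2)[cH:9][cH:6]1.[CH3:7]>>CN(C(=O)c1ccncc1)C1=[CH:6][C@@H:9]([CH3:7])[C:8](OCc2ccc3ccccc3c2)C=C1`, the forecaster pictured a methyl radical attacking a ring carbon of a neutral arene. The drawing shows an addition of a small carbon radical to a carbon of a six-membered aromatic ring. The attacked ring of the substrate has six members, with the ether oxygen on C8 and the amide nitrogen on the ring carbon opposite C8. C9 carries one hydrogen and stands between C8 and C6. The ether oxygen is joined through a methylene group to a fused pair of six-membered rings. The amide nitrogen also bears a methyl group and a carbonyl group, and the carbonyl carbon is joined to a second six-membered ring that contains one nitrogen atom. In the drawn product C9-C7 is a new bond, C9-C8 and C6-C9 each drop to a single bond, and the unpaired electron is drawn on C8.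

The forecaster reasoned that the new bond would make the step exergonic despite the sacrifice to the ring. It concluded that the transition state should be fairly early. The forecaster argued that the alkoxy group could offer some stabilisation through its lone pair. The amide nitrogen was thought to add little beyond a weak inductive effect. The forecaster judged the methyl radical to be nearly neutral in polarity, so the alkoxy ring should give no strong polar acceleration. The electronic barrier should lie close to that of methyl addition to a plain benzene ring, perhaps slightly below it. The forecaster reasoned that joining two species into one would cost much translational and rotational entropy, and that this cost would add to the free energy barrier. The forecaster expected the forming bond to be long at the saddle point.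

For the energies, gas-phase free energy (298 K and 1 atm, Grimme's treatment of low modes) is meant, counted from the separated molecules. A neural network potential named OrbMol v2 yielded both geometries and energies. This step has a barrier of 18.5 kcal/mol. The blind guess of 19.0 kcal/mol for the barrier was 0.5 kcal/mol too high. Its overall balance is a reaction energy of -3.7 kcal/mol between the isolated, relaxed molecules of both sides. The barrier comes from one initial conformer.

The geometry begins with the ring, which has C9-C8 at 1.39 Å at the reactant end and C6-C9 measuring 1.39 Å at the reactant end of the path. Next come C9-C8 measuring 1.42 Å in the transition structure and C6-C9 measuring 1.41 Å at the saddle. The drawn single bonds appear as C9-C8 measuring 1.50 Å at the path's product end and C6-C9 measuring 1.50 Å at the product end. Beside them stands C9-C7 measuring 1.55 Å at the product end. The forming bond itself shows C9-C7 of length 2.19 Å at the transition state. The forecast of 2.27 Å for C9-C7 lay 0.08 Å too long. The potential imitates ωB97M-V with def2-TZVPD. A fit to DFT on related steps raised the energy of the separated reactants by four tenths of a kcal/mol.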